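Question: how high is the barrier for the shift of the hydroxyl group in `[OH:3][c:4]1cn[nH:2][cH:8]1` from C4 to C8, and how does that number depend on the level at which the energy is evaluated?

Two bonds carry the step as drawn. O3-C8 forms and O3-C4 breaks. With labels the reaction is `c1n[nH:2][cH:8][c:4]1[OH:3]>>C1=[C+:4][C@H:8]([OH:3])[NH:2][N-]1`. In the reactant `c1n[nH:2][cH:8][c:4]1[OH:3]` the oxygen O3 sits on the ring carbon C4, and C4 is bonded to C8, which bears one hydrogen and is bonded to the nitrogen N2. In the product `C1=[C+:4][C@H:8]([OH:3])[NH:2][N-]1` the oxygen is bonded to C8, which now carries four substituents: O3, its hydrogen, N2 and C4. The carbon C4 is drawn with a positive formal charge, and the ring nitrogen next to N2 is drawn with a negative one. The hydroxyl group thus moves from one ring carbon to its direct neighbour. At the saddle point the reacting atoms O3, C4 and C8 form a ring of three atoms.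

The saddle point and the minima on both sides of it were optimised at B3LYP-D3(BJ)/def2-SVP in the gas phase. Every other level is a single point on those geometries. The convention for the energies comes next: barriers are counted from the minimum at the reactant end of the path; unless something else is named they are given in electronic energy, in the gas phase, at B3LYP-D3(BJ)/def2-SVP.

How high is the climb, and what does each level make of it? The calculation gives that on the geometries optimised at B3LYP-D3(BJ)/def2-SVP, the saddle point's and those of the minima on both sides, the barrier in electronic energy above the minimum at the reactant end of the path in the gas phase comes to 103.2 kcal/mol at B3LYP/def2-SVP, 100.5 kcal/mol at M06-2X/def2-TZVP, 96.8 kcal/mol at ωB97M-V/def2-TZVP and 102.9 kcal/mol at B3LYP-D3(BJ)/def2-SVP.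

What separates the two ends of the path? For the geometry's own level the calculation gives a reaction energy of 78.1 kcal/mol in electronic energy between the minima at the two ends of the path at B3LYP-D3(BJ)/def2-SVP in the gas phase. The same functional in its other form yields a reaction energy of 78.2 kcal/mol in electronic energy between the minima at the two ends of the path at B3LYP/def2-SVP//B3LYP-D3(BJ)/def2-SVP in the gas phase. The second functional yields a reaction energy of 78.0 kcal/mol in electronic energy between the minima at the two ends of the path at M06-2X/def2-TZVP//B3LYP-D3(BJ)/def2-SVP in the gas phase. The third yields a reaction energy of 74.9 kcal/mol in electronic energy between the minima at the two ends of the path at ωB97M-V/def2-TZVP//B3LYP-D3(BJ)/def2-SVP in the gas phase.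

How does the barrier move against the geometry's own level? The levels are taken in the same order as above. According to the calculation, going from B3LYP-D3(BJ)/def2-SVP to B3LYP/def2-SVP//B3LYP-D3(BJ)/def2-SVP, in electronic energy in the gas phase, moves the barrier, counted from the minimum at the reactant end of the path, by 0.4 kcal/mol, which counts as about the same. For the second functional, going from B3LYP-D3(BJ)/def2-SVP to M06-2X/def2-TZVP//B3LYP-D3(BJ)/def2-SVP, in electronic energy in the gas phase, lowers the barrier, counted from the minimum at the reactant end of the path, by 2.4 kcal/mol. For the third functional, going from B3LYP-D3(BJ)/def2-SVP to ωB97M-V/def2-TZVP//B3LYP-D3(BJ)/def2-SVP, in electronic energy in the gas phase, lowers the barrier, counted from the minimum at the reactant end of the path, by 6.1 kcal/mol.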